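Before anything else on this board, let us take stock of what the forecaster could see and what it could not. It had the drawn structures, the list of bonds that change, the level and the medium. It had no number from the calculation: no energy, no length, no bond order. We put the step up where everyone can read it: `COC(=O)[C:2]1=[C:4](c2ccc([N+](=O)[O-])cc2)[O:6][C:8](=[O:1])[C:7]1=[O:5]>>COC(=O)[C:2]([C:4](c1ccc([N+](=O)[O-])cc1)=[O:6])=[C:7]=[O:5].[C-:8]#[O+:1]`.

As drawn, from left to right, this step is a loss of carbon monoxide from a furan-2,3-dione to an alpha-oxoketene.

Let us read the drawing slowly. The left side holds a ring of five atoms. C8 carries O1 and C7 carries O5. These two carbonyl carbons are neighbours in the ring. O6 links C8 to C4. C4 bears the nitrophenyl group, C2 bears the methyl ester group, and C2 and C4 share the ring double bond. On the right side, C8 has left with O1 as carbon monoxide. O6-C8 and C8-C7 break. O6-C4 rises to a double bond, C7-C2 rises to a double bond, C8-O1 rises to a triple bond, and C2-C4 drops to a single bond. C7 now stands between C2 and O5 as the ketene carbon.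

Now we follow the forecaster's thinking. The forecaster reasoned that the bond between the two carbonyl carbons would be the weak link. It reasoned that both carbons would already be electron-poor and that this bond would have little pi support. It expected C7 to slide directly into ketene character as that bond gave way. It expected C8-C7 to be the bond stretched furthest at the saddle point. O6-C8 should trail as a lengthened bond that was still partly bonded. For the height of the climb, the forecaster judged that the nitrophenyl and ester groups would spread the developing negative character and lower the cost. It still expected a heavy electronic price for breaking two bonds and disrupting the conjugated ring, and it set its barrier from that price. The forecaster pictured one bond largely gone and the other partly broken at the saddle point. It concluded that the transition state would be central, roughly midway between reactant and product geometry.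

We turn to the calculation and take the two ring bonds one at a time. For the link between the two carbonyl carbons, the calculation has a C8-C7 distance of 1.55 Å at the reactant end of the path and a C8-C7 distance of 2.07 Å at the transition state. The forecast of 2.05 Å for C8-C7 came out 0.02 Å too short, which counts as a hit.

Next we take the ring carbon-oxygen bond. The optimised structures have an O6-C8 distance of 1.39 Å at the reactant end of the path and an O6-C8 distance of 2.08 Å at the transition state. The forecast of 1.75 Å for O6-C8 came out 0.33 Å too short.

How much bonding remains at the saddle point? By bond order is meant the Wiberg bond order in the IAO basis, by charge the IAO charge, at B3LYP-D3(BJ)/def2-SVP. We read an O6-C8 bond order of 0.23 at the transition state and a C8-C7 bond order of 0.37. The ring bonds around C2 stand at an O6-C4 bond order of 1.62, a C7-C2 bond order of 1.36 and a C2-C4 bond order of 1.14. The two carbon-oxygen bonds outside the ring carry a C8-O1 bond order of 2.41 and a C7-O5 bond order of 1.99.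

What about the atoms of the breaking bonds? We find O6 with a charge of -0.31 e at the reactant end of the path and O6 with a charge of -0.39 e at the transition state. Its ring neighbour has C8 with a charge of 0.47 e at the reactant end of the path and C8 with a charge of 0.28 e at the transition state. The ketene carbon has C7 with a charge of 0.30 e at the reactant end of the path and C7 with a charge of 0.44 e at the transition state.

How far have the two breaking bonds come? O6-C8 has covered 77% of the way to its product bond order, and C8-C7 has covered 58% of the way to its product bond order. The forecaster's guess that C8-C7 would lead, with O6-C8 trailing, does not hold. The two breaking bonds have made 67% of their change in bond order on average, with a synchronicity of 0.86 at the transition state. As to the look of the saddle point, the blind forecast that the transition state would be central does not hold: the saddle point is late. Along the path the bonds change in one stage, and along the path O6-C8 changes before C8-C7.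

That leaves the energies on our board. Energies are given in electronic energy at M06-2X/def2-TZVP//B3LYP-D3(BJ)/def2-SVP in the gas phase, unless something else is named, and a barrier is counted from the minimum at the reactant end of the path. The step carries a reaction energy in electronic energy between the minima at the two ends of the path at M06-2X/def2-TZVP//B3LYP-D3(BJ)/def2-SVP in the gas phase that comes to 8.6 kcal/mol. How high is the climb to the saddle point? On the geometries optimised at B3LYP-D3(BJ)/def2-SVP, the saddle point's and those of the minima on both sides, the barrier in electronic energy above the minimum at the reactant end of the path in the gas phase comes to 29.4 kcal/mol at B3LYP-D3(BJ)/def2-SVP, 24.8 kcal/mol at B3LYP-D3(BJ)/def2-TZVP, 26.1 kcal/mol at M06-2X/6-311+G(d,p), 33.5 kcal/mol at ωB97X-D/def2-SVP and 27.4 kcal/mol at M06-2X/def2-TZVP. The blind forecast of 30.0 kcal/mol for the barrier in electronic energy above the minimum at the reactant end of the path at M06-2X/def2-TZVP//B3LYP-D3(BJ)/def2-SVP in the gas phase came out 2.6 kcal/mol too high.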